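`Cc1ccc([C@@H:4]([CH:1]=[CH2:3])[O:7][C:2](C(F)(F)F)=[NH:8])cc1`

A: C4 carries a tolyl ring, O7 and the alkene carbon C1, and C3 is the methylene end of that alkene. O7 is bonded to C2, which bears a trifluoromethyl group and a double bond to N8. The step as drawn is `Cc1ccc([C@@H:4]([CH:1]=[CH2:3])[O:7][C:2](C(F)(F)F)=[NH:8])cc1>>Cc1ccc(/[CH:4]=[CH:1]\[CH2:3][NH:8][C:2](C(F)(F)F)=[O:7])cc1`.

B: Which bonds change?

A: N8-C3 forms and O7-C4 breaks. C2-O7 gains double-bond character, C4-C1 rises to a double bond, N8-C2 drops to a single bond, and C1-C3 drops to a single bond. The step drawn here, read from left to right, is a [3,3]-sigmatropic rearrangement of an allylic imidate to an amide (the Overman type). The reacting atoms form a ring of six atoms, a chair at the transition state.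

B: What would one expect from the structures alone?

A: The forecaster reasoned that the trifluoromethyl group should lower the barrier by polarizing the imidate carbon-nitrogen bond. The forecaster expected the benzylic character of C4 to weaken the breaking carbon-oxygen bond. A pseudoaxial aryl ring would raise the barrier back a little. The forecaster argued that a carbon-oxygen double bond plus a carbon-nitrogen single bond should be a much better arrangement than the imidate's pair. The new alkene would gain from conjugation with the tolyl ring, but its cis geometry would forfeit some of that gain. The forecaster concluded that the step should be clearly downhill.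

B: How high is the saddle point, then?

A: The level is ωB97M-V/def2-TZVP//B3LYP-D3(BJ)/def2-SVP in the gas phase, the energies are given in electronic energy and a barrier is counted from the reactant at its lowest located minimum, unless something else is named. The calculation gives a 36.2 kcal/mol barrier at ωB97M-V/def2-TZVP//B3LYP-D3(BJ)/def2-SVP in the gas phase, in electronic energy, above the reactant at its lowest located minimum. The blind forecast of 28.0 kcal/mol for the barrier in electronic energy above the reactant at its lowest located minimum at ωB97M-V/def2-TZVP//B3LYP-D3(BJ)/def2-SVP in the gas phase came out 8.2 kcal/mol too low.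

B: Take the other kinds of energy in turn.

A: Zero-point energy gives a 35.0 kcal/mol barrier at ωB97M-V/def2-TZVP//B3LYP-D3(BJ)/def2-SVP in the gas phase, in electronic energy with zero-point energy, above the reactant at its lowest located minimum. Next comes a 34.6 kcal/mol barrier at ωB97M-V/def2-TZVP//B3LYP-D3(BJ)/def2-SVP in the gas phase, in enthalpy, above the reactant at its lowest located minimum. The free energy of activation is the difference in free energy between the transition state and the reactant. The harmonic treatment yields a 36.8 kcal/mol barrier at ωB97M-V/def2-TZVP//B3LYP-D3(BJ)/def2-SVP in the gas phase, in free energy (harmonic, 1 atm), above the reactant at its lowest located minimum. Treating the low modes after Grimme yields a 36.0 kcal/mol barrier at ωB97M-V/def2-TZVP//B3LYP-D3(BJ)/def2-SVP in the gas phase, in free energy (low modes after Grimme, 1 atm), above the reactant at its lowest located minimum.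

B: And the standard state?

A: Changing it leaves a 36.8 kcal/mol barrier at ωB97M-V/def2-TZVP//B3LYP-D3(BJ)/def2-SVP in the gas phase, in free energy (harmonic, 1 M), above the reactant at its lowest located minimum and a 36.0 kcal/mol barrier at ωB97M-V/def2-TZVP//B3LYP-D3(BJ)/def2-SVP in the gas phase, in free energy (low modes after Grimme, 1 M), above the reactant at its lowest located minimum.

B: What do other levels give on the same geometries?

A: With the saddle point and the minima on both sides kept as optimised at B3LYP-D3(BJ)/def2-SVP, the barrier in electronic energy above the reactant at its lowest located minimum in the gas phase comes to 29.4 kcal/mol at B3LYP-D3(BJ)/def2-SVP, 34.6 kcal/mol at ωB97X-D/6-311+G(d,p), 37.5 kcal/mol at ωB97X-D/def2-SVP and 36.2 kcal/mol at ωB97M-V/def2-TZVP. Against the geometry's own level, in electronic energy in the gas phase, the change from B3LYP-D3(BJ)/def2-SVP to ωB97X-D/6-311+G(d,p)//B3LYP-D3(BJ)/def2-SVP raises the barrier, counted from the reactant at its lowest located minimum, by 5.2 kcal/mol. In electronic energy in the gas phase, the change from B3LYP-D3(BJ)/def2-SVP to ωB97X-D/def2-SVP//B3LYP-D3(BJ)/def2-SVP raises the barrier, counted from the reactant at its lowest located minimum, by 8.1 kcal/mol.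

B: Where does the step lead?

A: The step ends with a reaction energy of -16.9 kcal/mol at ωB97M-V/def2-TZVP//B3LYP-D3(BJ)/def2-SVP in the gas phase, in electronic energy, between the reactant and the product, each at its lowest located minimum. The blind forecast of -19.0 kcal/mol for the reaction energy in electronic energy between the reactant and the product, each at its lowest located minimum at ωB97M-V/def2-TZVP//B3LYP-D3(BJ)/def2-SVP in the gas phase came out 2.1 kcal/mol too low. The path has a reaction energy of -17.9 kcal/mol at ωB97M-V/def2-TZVP//B3LYP-D3(BJ)/def2-SVP in the gas phase, in electronic energy, between the minima at the two ends of the path. The geometry's own level has a reaction energy of -22.4 kcal/mol at B3LYP-D3(BJ)/def2-SVP in the gas phase, in electronic energy, between the minima at the two ends of the path.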